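What does this methoxy epoxide turn into, and how far does its barrier depend on the kind of calculation used?

Start with the groups on the carbons that react, and read them off the drawing: `C#C[C:9]1([O:8]C)[O:3][CH:7]1O>>C#C[C:9](=[O:3])[CH:7](O)[O:8]C`. What is called its class here: steps of two public data sets, computed anew, whose bonds form, break and change in order between the same elements and in the same pattern as this one's.

On the left stands an epoxide. C9, O3 and C7 make up its three-membered ring, with O3 as the ring oxygen. C9 carries an ethynyl group and a methoxy group, whose oxygen is O8, and it has no hydrogen. C7 carries a hydroxyl group and one hydrogen. Count the oxygens on each ring carbon: C9 has O3 and O8, and C7 has O3 and the oxygen of its hydroxyl group, so each of the two holds two oxygens.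

Now compare the two sides of the arrow. Two bonds break, one bond forms, and one bond gains order. C9-O8 breaks and C7-O8 forms, so O8 passes from C9 to C7 and takes its methyl group along. C7-O3 breaks, and that opens the ring. C9-O3 rises to a double bond. At the saddle point the reacting atoms C7, O3, C9 and O8 form a ring of four atoms.

The carbon-carbon bond between the two ring carbons stays a single bond, and the ethynyl and hydroxyl groups stay on the carbons that held them. The product is an open chain: C9 is now a ketone carbon bearing the ethynyl group, and C7 bears the hydroxyl group, the methoxy group and its hydrogen.

Both barriers are electronic energies in the gas phase, counted from the minimum at the reactant end of the path, on geometries from B3LYP-D3(BJ)/def2-SVP. 39.0 kcal/mol at B3LYP/def2-SVP, 37.9 kcal/mol at B3LYP-D3(BJ)/def2-SVP: this step's barrier moves by -1.1 kcal/mol between the two. Of its class 112 steps are computed alike: for them that move has a median of -0.7 kcal/mol, and eight of ten lie between -1.5 kcal/mol and -0.1 kcal/mol: this step lies inside that span. For a next step of this class computed alike: add the class's median to the barrier at B3LYP/def2-SVP and allow for 0.8 kcal/mol: in eight of ten or more of these steps the sum lay that near the barrier at B3LYP-D3(BJ)/def2-SVP. On this step itself 39.0 kcal/mol with the median added gives 38.3 kcal/mol, 0.4 kcal/mol from the 37.9 kcal/mol at B3LYP-D3(BJ)/def2-SVP: within that allowance; taken as it is, the barrier at B3LYP/def2-SVP misses that at B3LYP-D3(BJ)/def2-SVP by 1.1 kcal/mol; this step is one of the 112 steps counted.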